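On the board we have an imidate: an ethoxy group on an imine carbon that also carries a hydrogen, with a methyl group on the nitrogen. On the other side stand a cumulated ylide and dihydrogen.

`CCO/[CH:4]=[N:3]/[CH3:1]>>CCO[C-:4]=[N+:3]=[CH2:1].[H][H]`

As drawn, H4-H1 forms, C4-H4 breaks and C1-H1 breaks. We also keep in view that the product end of the path is one complex in which the product molecules lie side by side.

In the order reactant end of the path, transition state, product end, the bonds that change have these Wiberg orders (IAO basis, at B3LYP-D3(BJ)/def2-SVP): H4-H1 0.00, 0.69, 0.98; C4-H4 0.91, 0.25, 0.01; C1-H1 0.95, 0.23, 0.00; N3-C1 1.03, 1.46, 1.70.

Over the bonds that form or break (H4-H1, C4-H4 and C1-H1), and not over those that only change their order, the synchronicity at the transition state comes to 0.98; at 1 all of them would have gone through the same share of their change in bond order.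

The transition state has a single imaginary frequency of 665i cm-1; of the stretching of the three forming and breaking bonds in that mode C1-H1 makes up the largest share, 57%. C1-H1 is a bond of the methyl group on nitrogen, the group that is drawn as a methylene end in the ylide.

In e, and once more in the order reactant end of the path, transition state, product end, the named atoms bear these IAO charges, at B3LYP-D3(BJ)/def2-SVP: C4 0.21, 0.16, 0.07; H4 0.11, 0.02, 0.02; H1 0.10, -0.07, -0.03; C1 -0.26, -0.16, -0.20; N3 -0.34, -0.21, -0.10.

H1 is the hydrogen that leaves the methyl group on nitrogen and ends up in the dihydrogen molecule, and in the calculation on the way to the transition state H1 has become more negative by 0.17 e: the largest such shift among the named atoms. N3 is the imine nitrogen, drawn with a formal positive charge in the ylide; it sits between C4 and C1, next to the C1-H1 bond, joined to the carbon end of it. We read that among the named atoms N3 has become more positive by 0.13 e on the way to the transition state, more than any other.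

Of the whole shift in charge on the named atoms the larger part lies before the transition state.

For the loss of dihydrogen from C4 and C1 across the nitrogen, the calculation gives a barrier in electronic energy above the minimum at the reactant end of the path at ωB97M-V/def2-TZVP//B3LYP-D3(BJ)/def2-SVP in the gas phase that comes to 85.4 kcal/mol.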